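`CC[C:1]1=[C:5](Cl)[CH2:9][S:4](=O)(=O)[CH2:8]1>>CC[C:1]([C:5](Cl)=[CH2:9])=[CH2:8].O=[S:4]=O`

For a synthetic chemist, the groups can be read straight off this drawing. C1 carries an ethyl group and C5 carries a chloro group, and these two carbons share the double bond of the ring. C8 is a methylene carbon bonded to C1, and C9 is a methylene carbon bonded to C5. Both methylene carbons are bonded to S4, which carries two oxygens, each drawn with a double bond to sulfur. The starting material is a single five-membered ring made of four carbons and one sulfur.

Now the change. The bonds C9-S4 and C8-S4 break in this step, which opens the ring, and S4 leaves with its two oxygens as sulfur dioxide. C9-C5 rises to a double bond, C1-C8 rises to a double bond, and C5-C1 drops to a single bond. The other product is an open-chain diene, and C8 and C9 are now its two methylene ends, each with two hydrogens and a double bond to its carbon neighbour.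

We have computed 34 reactions of this reaction's class ourselves and counted them into a card (the numbers of one class's reactions, counted together); as drawn, each of them is a cheletropic loss of sulfur dioxide from a 3-sulfolene to a diene; without exception they start from a 3,4-disubstituted 3-sulfolene with a chloro, methoxy, methoxycarbonyl or trifluoromethyl group on a double-bond carbon of the ring; in all they have 9 to 13 non-hydrogen atoms. From member to member of the card the group on the other double-bond carbon changes. At ωB97M-V/def2-TZVP//B3LYP-D3(BJ)/def2-SVP in the gas phase, all energies are electronic; a barrier counts from the minimum at the reactant end of the path. Eight of ten barriers of the card lie between 30.8 kcal/mol and 35.3 kcal/mol; the median is 33.9 kcal/mol. On its own members, one left out at a time, the card's estimate errs by 1.7 kcal/mol on the mean and stays within two kcal/mol for 68% of them. For this reaction, left out of the count, the card says 33.7 kcal/mol. Computed, this reaction's barrier comes to 35.3 kcal/mol. This reaction's barrier falls at the upper edge of the span of eight of ten of the card's barriers, within 0.1 kcal/mol of that end. The estimate stands 1.6 kcal/mol too low, which is about as large as the 1.7 kcal/mol that the card errs by on the mean. Of the two breaking bonds the card counts, in each reaction, the shorter and the longer; at the saddle point, for the shorter breaking bond (C9-S4 here) eight of ten of the card's reactions have 2.07 Å to 2.23 Å, the card estimates 2.19 Å, and the calculation gives 2.23 Å; for the longer breaking bond (C8-S4 here) eight of ten of the card's reactions have 2.36 Å to 2.42 Å, the card estimates 2.40 Å, and the calculation gives 2.41 Å.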